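`N#Cc1ccc([N:2]=[N+:6]=[N-:4])cc1.C[CH:7]=[CH2:5]`

What does exchanging the methyl group on C7 for a nitro group do to the barrier of this azide cycloaddition, and to its transition state?

The methyl member is drawn as `N#Cc1ccc([N:2]=[N+:6]=[N-:4])cc1.C[CH:7]=[CH2:5]>>C[C@H:7]1[N:4]=[N:6][N:2](c2ccc(C#N)cc2)[CH2:5]1`. The nitro member joins the same azide, `N#Cc1ccc([N:2]=[N+:6]=[N-:4])cc1`, to the alkene `[CH2:5]=[CH:7][N+](=O)[O-]`. In the azide, N2 carries the aryl ring with its cyano group, and N6 stands between N2 and N4. In the alkene, C5 is a bare methylene end and C7 carries the group that varies. That group therefore sits directly on an atom that gains a bond. Two bonds form, N2-C5 and N4-C7, so a ring of five atoms closes, and C5-C7 and N2-N6 each drop to a single bond.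

The forecaster thought that the very low empty orbital of the nitro alkene would interact strongly with the occupied orbital of the azide, even one depleted by the cyano group. It reasoned that negative charge developing at C7 would be stabilised by the adjacent nitro group, and that the methyl group would offer little such help. It argued, mistakenly, that N4 on C7 would be the less favoured orientation for the nitro alkene, when this is the electronically favoured one, joining the nucleophilic N2 to the electrophilic C5. The forecaster concluded that the nitro member would have the lower barrier, by a margin kept in check by that supposedly less favoured orientation.

Here the level is ωB97M-V/def2-TZVP//B3LYP-D3(BJ)/def2-SVP in the gas phase, energies are told in electronic energy and a barrier is measured from the separated molecules, save where something else is named. On the order of the two barriers, the blind forecast that the nitro member would have the lower barrier holds: the barrier in electronic energy above the separated molecules at ωB97M-V/def2-TZVP//B3LYP-D3(BJ)/def2-SVP in the gas phase for the nitro member, 16.6 kcal/mol, is lower than that for the methyl member, 19.6 kcal/mol. For the gap itself, the blind forecast of 4.0 kcal/mol for the gap by which the nitro member would lie below the other, both barriers taken in electronic energy above the separated molecules at ωB97M-V/def2-TZVP//B3LYP-D3(BJ)/def2-SVP in the gas phase, came out 1.0 kcal/mol too large, which counts as a hit. From the methyl member to the nitro member, the barrier in electronic energy above the separated molecules at ωB97M-V/def2-TZVP//B3LYP-D3(BJ)/def2-SVP in the gas phase of the nitro member lies 3.0 kcal/mol below that of the methyl member.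

Now the transition states, bond by bond. By bond order is meant the Wiberg bond order in the IAO basis, at B3LYP-D3(BJ)/def2-SVP. The group stands on C7, and the new bond at that carbon is N4-C7. How far has it come? The two members are about the same in the mean share of their change in bond order that the two forming bonds have made, the share of its change in bond order that N4-C7 has made and the synchronicity, all at the transition state. The other bond to ask about is N2-C5, at the methylene end. The share of its change in bond order that N2-C5 has made at the transition state of the nitro member, 40%, is larger than that at the transition state of the methyl member, 31%. And where on the path do these structures stand? The transition state is early in both members.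

Where does each step end? The methyl member ends in `C[C@@H]1CN(c2ccc(C#N)cc2)N=N1`, the nitro member in `N#Cc1ccc(N2C[C@@H]([N+](=O)[O-])N=N2)cc1`. For these two products, the reaction energy in electronic energy between the separate, relaxed molecules of the two sides at ωB97M-V/def2-TZVP//B3LYP-D3(BJ)/def2-SVP in the gas phase for the methyl member, -32.8 kcal/mol, is lower than that for the nitro member, -28.9 kcal/mol.

Last comes the level on which the geometries were obtained: the barrier in electronic energy above the separated molecules at B3LYP-D3(BJ)/def2-SVP in the gas phase for the nitro member, 11.4 kcal/mol, is lower than that for the methyl member, 13.1 kcal/mol.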